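What does this step cost, and how far have its bonds changed at the saddle point: `CCC(=O)[C@@]1(C)CC/[C:5](=[O+:9]/[O-:2])[CH2:7]C1>>CCC(=O)[C@@]1(C)CC[C:5]([O:9][OH:2])=[CH:7]C1`? As drawn, from left to right, this step is a 1,4-shift of a hydrogen from the syn alkyl group of a carbonyl oxide to its end oxygen. The reactant `CCC(=O)C1(C)CC[C:5](=[O+:9][O-:2])[CH2:7]C1` is built on a six-membered carbocycle, with a methyl group and a propanoyl group on the ring carbon across from the carbonyl oxide. In the drawing, C5 is joined to O9 by a double bond, O9 bears the formal positive charge and O2 the formal negative one. C7 is the ring carbon next to C5 and carries H7. In the product `CCC(=O)[C@]1(C)C[CH:7]=[C:5]([O:9][OH:2])CC1`, the former H7 is bonded to O2. For the hydrogen, H7-O2 forms and H7-C7 breaks. In the same step, C7-C5 rises to a double bond and C5-O9 drops to a single bond.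

How long are the two bonds to H7 at the saddle point, and which of them has come further? The optimised structure has lengths of 1.39 Å for H7-O2 and 1.33 Å for H7-C7 at the transition state. For comparison, the calculation has H7-C7 at 1.11 Å at the reactant end of the path and H7-O2 at 0.97 Å at the product end of the path. Bond orders are Wiberg bond orders in the IAO basis and charges are IAO charges, at B3LYP-D3(BJ)/def2-SVP. The saddle point shows an H7-O2 bond order of 0.35 at the transition state and an H7-C7 bond order of 0.52. H7-O2 stands at 40% of its change in bond order, and H7-C7 stands at 43% of its change in bond order. At the transition state, H7-C7 and H7-O2 are about equally far along, with a synchronicity of 0.96 at the transition state. The two bonds on C5 show a C7-C5 bond order of 1.30 at the transition state and a C5-O9 bond order of 1.32.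

What happens to the charge on the migrating hydrogen and on the oxygen that receives it? H7 carries 0.15 e on H7 at the reactant end of the path and 0.23 e on H7 at the transition state. O2 carries -0.47 e on O2 at the reactant end of the path and -0.41 e on O2 at the transition state.

Where does the saddle point lie between the two ends? The saddle point is central, and along the path the bonds change in one stage. How high is the climb, and where does the step end? Unless something else is named, barriers are counted from the minimum at the reactant end of the path and given in electronic energy, in the gas phase, at ωB97M-V/def2-TZVP//B3LYP-D3(BJ)/def2-SVP. The calculation gives a barrier of 14.1 kcal/mol at ωB97M-V/def2-TZVP//B3LYP-D3(BJ)/def2-SVP in the gas phase, in electronic energy, above the minimum at the reactant end of the path. The step closes with a -21.4 kcal/mol reaction energy at ωB97M-V/def2-TZVP//B3LYP-D3(BJ)/def2-SVP in the gas phase, in electronic energy, between the minima at the two ends of the path.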